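`CC[O:4][C:6](=O)[N:1]1[CH2:2][CH2:3][N:8]([C@@H:9](COCc2cc(C(F)(F)F)cc(C(F)(F)F)c2)c2ccccc2)[CH2:7][CH2:5]1`

The ring C5-C7-N8-C3-C2-N1 is the part that moves, and your question was what it does when it folds. Here is the whole molecule: `CC[O:4][C:6](=O)[N:1]1[CH2:2][CH2:3][N:8]([C@@H:9](COCc2cc(C(F)(F)F)cc(C(F)(F)F)c2)c2ccccc2)[CH2:7][CH2:5]1`

No bond forms or breaks: this is a piperazine ring moving out of its chair. Think of the ring as a frame of four methylene carbons, C2, C3, C5 and C7, held between the nitrogens N1 and N8. A neural network potential named OrbMol v2 gave both energies and geometries.

Now look at what sits on that frame. On N1 sits C6, the carbonyl carbon of an ethyl carbamate, with O4 carrying the ethyl group. On N8 sits C9, a stereocentre bearing a phenyl ring and a side arm: a methylene, an ether oxygen, then a benzyl group whose ring carries trifluoromethyl groups at its meta positions. As the ring folds, C6 rides on N1 and C9 rides on N8, taking their groups along.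

The drawing leaves some things open. Where does C9 stand in the chair, and what shape waits at the far end of the motion? Does N1 stay pyramidal or go flat along the way, and what does N8 do? Does the carbamate stay flat about C6-N1 at the saddle? And what does the trip cost?

In the chair, C9 on N8 is equatorial. A chair stands at the start and a boat-like form at the end. The angle sum at N1 is about 355° in the chair, 360° at the saddle and about 360° in the boat-like form. The total of the bond angles around N8 reads 342° in the transition state, against about 345° in the chair and about 350° in the boat-like form. The departure from flat about C6-N1 measures about 0° at the transition state.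

The potential approximates ωB97M-V/def2-TZVPD. That leaves the cost of the fold. The scale is gas-phase electronic energy, from the starting minimum. The ring pays a climb of 8.8 kcal/mol to the saddle point. The path was followed from a single starting conformer. The step ends 6.7 kcal/mol above its start, and the boat-like form faces a return barrier of 2.1 kcal/mol. Other ways out of this chair, and the other chair, were not computed.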